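How far is the barrier of this reaction corrected, and what margin do I keep for a further one?

The ring of five reacting atoms at the saddle point, the ring in which the bonds change, draws its atoms from the two molecules of this reaction: `CC(=O)[C:3]#[N+:1][O-:2].CC(C)[C:8]#[CH:6]>>CC(=O)[c:3]1[n:1][o:2][c:8](C(C)C)[cH:6]1`. The step drawn here, read from left to right, is a 1,3-dipolar cycloaddition of a nitrile oxide to an alkyne.

Take the two molecules one at a time. The nitrile oxide `CC(=O)[C:3]#[N+:1][O-:2]` brings a chain of three reacting atoms: C3, N1 and O2. As drawn, C3 is joined to N1 by a triple bond, and N1 is joined to O2 by a single bond. N1 carries a formal positive charge and O2 a formal negative charge. Beyond the chain, C3 bears an acetyl group, a carbonyl carbon with its oxygen and a methyl group, and C3 has no hydrogen.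

The alkyne `[CH:6]#[C:8]C(C)C` brings two reacting atoms, C6 and C8, joined by a triple bond. C6 is the terminal carbon and bears one hydrogen. C8 bears an isopropyl group, a carbon with two methyl groups and a hydrogen of its own.

Now the connections. Two bonds form: C3-C6 joins the carbon end of the nitrile oxide to the hydrogen-bearing carbon of the alkyne, and O2-C8 joins the oxygen end to the carbon with the isopropyl group. No bond breaks. C3-N1 and C6-C8, triple on the left as drawn, stand as ring bonds on the right. No bond within the acetyl group or the isopropyl group changes.

What is new in the product `CC(=O)[c:3]1[cH:6][c:8](C(C)C)[o:2][n:1]1` is a five-membered isoxazole ring, closed by those two new bonds, in which C3 bears the acetyl group, C6 its hydrogen and C8 the isopropyl group, and neither N1 nor O2 carries a formal charge.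

B3LYP-D3(BJ)/def2-SVP, gas phase, for energies, geometries and harmonic frequencies alike; in this class two molecules meet at the saddle point, and both barriers count from the separated molecules. The energy that vibrations keep at absolute zero, the zero-point energy, differs between starting point and saddle point: that difference is added. 4.1 kcal/mol in electronic energy, 4.6 kcal/mol with zero-point energy: a correction of +0.5 kcal/mol. In the 118 reactions counted for this class the median correction is +0.6 kcal/mol, four in five from +0.3 kcal/mol to +1.0 kcal/mol. A margin of 0.4 kcal/mol around the electronic barrier plus 0.6 kcal/mol took in at least four in five of these reactions: keep it for a further reaction. For this reaction the sum is 4.7 kcal/mol, the computed barrier 4.6 kcal/mol: a gap of 0.1 kcal/mol, inside the margin.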